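`[Pd+:1]([c:3]1c[nH]c2c1c(ncn2)N1CC[C@H](C1)N)(<-[P:6](C(C)(C)C)(C(C)(C)C)c1ccccc1-c1ccccc1)<-[OH:2][B-:5]1([c:4]2ccc(cc2)F)OCCO1`

Start with what stays the same on both sides of the step. Pd1 keeps C3, a carbon in the five-membered ring of the fused pyrrole and pyrimidine system, and that system keeps its aminopyrrolidine on the pyrimidine ring. Pd1 also keeps P6 and O2, and O2 keeps B5, which stays inside its five-membered ring with the two oxygens of the ethylene glycol unit. Now look at the step itself: `[Pd+:1]([c:3]1c[nH]c2c1c(ncn2)N1CC[C@H](C1)N)(<-[P:6](C(C)(C)C)(C(C)(C)C)c1ccccc1-c1ccccc1)<-[OH:2][B-:5]1([c:4]2ccc(cc2)F)OCCO1>>[Pd:1]([c:3]1c2c(ncnc2N2CC[C@H](C2)N)[nH]c1)(<-[P:6](c1ccccc1-c1ccccc1)(C(C)(C)C)C(C)(C)C)([c:4]1ccc(F)cc1)<-[OH:2][B:5]1OCCO1`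

What happens here is the transmetalation of an aryl boronate to palladium. At the start Pd1 carries a positive charge and holds C3, P6 and O2. Which phosphine is that? The phosphine is biphenylyl di-tert-butylphosphine, bound through P6. OrbMol v2 (a neural network potential) gave the structures and energies. At the start B5 carries a negative charge and holds O2, the two ring oxygens and C4 of the fluorophenyl ring. C4 already touches Pd1 at the start, though the drawing shows no bond between the two. At the end B5 holds O2 and the two ring oxygens, Pd1 holds C3, P6, C4 and O2, and both atoms are drawn neutral. Which bonds change? Pd1-C4 forms and C4-B5 breaks.

A forecaster studied the drawing alone. The forecaster saw a preorganised structure: C4 already leaned into the open site opposite P6, and a compact ring of Pd1, O2, B5 and C4 promised little large-scale motion. C4 was expected to slide from its bridging place into a true sigma bond to palladium while B5 flattened from tetrahedral to trigonal, with its oxygens donating into the empty boron orbital. The forecaster reasoned that losing the gas-phase separation of cationic palladium and anionic boron would drive the step downhill, though placing C4 opposite the strongly donating phosphine and weakening the oxygen donor would give back part of that gain. An electron-rich boronate carbon meeting an electrophilic cationic metal suggested a small barrier. An exothermic step pointed to a somewhat early saddle point, although the compact bridge kept the forming bond not far from its final length.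

Now turn to the calculation. The potential approximates ωB97M-V in def2-TZVPD. Where do the atoms stand at the transition state? At the saddle point C4 stands opposite P6, and O2 opposite C3. How far has the new bond come? At the transition state Pd1-C4 comes to 2.12 Å; it is 2.40 Å at the start and 2.03 Å at the end. The forecast of 2.22 Å for the forming bond at the transition state came out 0.10 Å too long. And the bond to boron? C4-B5 is 1.64 Å at the start and 2.00 Å at the saddle point. The guess for the breaking bond at the saddle point, 1.90 Å, proved 0.10 Å too short. Now the remaining distances. B5-O2 is 1.53 Å at the start, 1.46 Å in the transition state and 1.39 Å at the end. Pd1-P6 runs from 2.33 Å through 2.40 Å in the transition structure to 2.48 Å. Pd1-C3 keeps the value 2.00 Å from start to end. Next come the angles. At the start the angle Pd1-C4-B5 is 86°, at the transition state 76°. The angle P6-Pd1-C4 goes from 171° at the transition state to 175° at the end.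

What about the energy? Barriers start from the first minimum, as gas-phase electronic energy. The path passes through a saddle point 9.9 kcal/mol above the start. The path started from one initial conformer. On the barrier the forecaster said 10.0 kcal/mol, which is 0.1 kcal/mol too high. The second minimum sits 1.0 kcal/mol below the first. That leaves a return barrier of 10.9 kcal/mol. The guess for the end minus the start, -14.0 kcal/mol, turned out 13.0 kcal/mol too low. No further arrangement of the groups round palladium was computed.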